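In the reactant `[H]/N=[C:5](\N)[N:3](O)[C:9](=C)[NH2:6]`, the nitrogen N3 carries a hydroxy group and links two carbon atoms. One of them, C5, is the carbon of an amidine unit: it holds an imino group and an amino group besides N3. The other, C9, bears a terminal methylene group through a double bond and the amino nitrogen N6. The products are `N=[C:5](N)[NH2:6]` and `C=[C:9]=[N:3]O`. In the one, N6 has become a third nitrogen on C5; in the other, C9 stands between the methylene carbon and N3 with a double bond to each side, and N3 keeps its hydroxy group.

Reading the two sides against each other gives the list of changes. C5-N6 forms. N3-C5 breaks. C9-N6 breaks. N3-C9 rises to a double bond. The amino group thus moves from C9 to C5 while the molecule divides into two fragments, and the four atoms N3, C5, N6 and C9 close a ring of four atoms at the transition state.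

Three questions are open. Where on the path does the transition state lie? Does the amino group leave C9 as it arrives at C5, or do these events come apart? How high is the barrier?

Two conventions are needed to follow the path: bond orders are Wiberg bond orders in the IAO basis and charges are IAO charges, and what follows is electronic energy at B3LYP-D3(BJ)/def2-SVP in the gas phase wherever nothing else is named, with each barrier counted from the minimum at the reactant end of the path.

The place to look is the ring of four atoms near the top of the path, where N6 stands between its old and its new carbon and N3 is parting from C5. In the calculation the transition state comes at 46% of the stretch of the path in which the bonds change. Just past it, at 51% of the stretch of the path in which the bonds change the electronic energy at B3LYP-D3(BJ)/def2-SVP in the gas phase is 69.4 kcal/mol above the minimum at the reactant end of the path, with C5-N6 at 1.54 Å (bond order 0.81), N3-C5 at 2.12 Å (0.31), C9-N6 at 1.51 Å (0.84).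

The bond that still ties the two fragments is the next thing to watch, along with the contact between N3 and C5. Toward the product end, at 99% of that stretch the energy is 38.4 kcal/mol, with C5-N6 at 1.40 Å (bond order 1.08), N3-C5 at 2.76 Å (0.00), C9-N6 at 2.29 Å (0.09).

As for the sequence of arrival and departure of the amino group, along the path C5-N6 changes before C9-N6. The second breaking bond can be asked about against the same partner, and here along the path C9-N6 lags behind N3-C5.

There remains the height of the climb. The path's own level yields a barrier of 69.7 kcal/mol in electronic energy above the minimum at the reactant end of the path at B3LYP-D3(BJ)/def2-SVP in the gas phase. On the same geometries, the second level yields a barrier of 66.4 kcal/mol in electronic energy above the minimum at the reactant end of the path at ωB97M-V/def2-TZVP//B3LYP-D3(BJ)/def2-SVP in the gas phase.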